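On seeing the structures, the forecaster pictured two hydrogens passing from one molecule to the double bond of the other within one cyclic arrangement of the reacting atoms. The drawn structures say what must happen. Partner A is `N#C[CH:8](N)[NH2:5]`, which bears H5, N5, C8 and H8, and partner B is `[CH2:3]=[CH:2]C`, which bears C2 and C3. C2-H8 forms and C3-H5 forms, while H8-C8 breaks and H5-N5 breaks. C8-N5 rises to a double bond, and C2-C3 drops to a single bond. The products are `[H]/[N:5]=[C:8](/N)C#N` and `CCC`. In the product that keeps the nitrogen atoms, C8 still carries the cyano group and the remaining amino group.

The forecaster reasoned that a strong bond from carbon to hydrogen would have to be given up with scant assistance. It thought that the alkene would offer no activation of its own. The forecaster judged that the cyano and amino groups should help by stabilising the emerging double bond between carbon and nitrogen, but it still expected the climb to be a demanding one. For the geometry, the forecaster thought that the hydrogen leaving C8 would be only partly released at the saddle point. The new contact of that hydrogen with C2 was expected to be still long, and the old one with C8 was expected to be the tighter of the two. The forecaster concluded that the transition state should lie roughly midway between the two ends of the path.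

Now to the calculation, beginning with the hydrogen that travels between the two carbon atoms. At the start the optimised structure shows an H8-C8 distance of 1.11 Å at the reactant end of the path. At the saddle point the reacting atoms form a ring of six atoms, and the geometry there has a C2-H8 distance of 1.27 Å at the transition state. On this forming bond, the forecast of 1.50 Å for C2-H8 is 0.23 Å longer than the calculated value. The same hydrogen keeps an H8-C8 distance of 1.50 Å. The forecast of 1.30 Å for H8-C8 is 0.20 Å shorter than the calculated value. The other hydrogen is found with an H5-N5 distance of 1.14 Å and a C3-H5 distance of 1.59 Å.

Distances are one measure of how far each bond has come, and bond orders are another. A word on definitions is needed here: by bond order is meant the Wiberg bond order in the IAO basis, by charge the IAO charge, at B3LYP-D3(BJ)/def2-SVP. For the pair of bonds at H8, C2-H8 stands at 60% of its change in bond order at the transition state, and H8-C8 stands at 63% of its change in bond order. For the pair at H5, C3-H5 stands at 27% of its change in bond order, and H5-N5 stands at 28% of its change in bond order. The two skeletal bonds of the ring appear as C8-N5 with a bond order of 1.25 and C2-C3 with a bond order of 1.33. Over the whole set, on average the four forming and breaking bonds stand at 44% of their change in bond order. As to where the saddle point lies along the path, the blind forecast that the transition state would be central holds: this is a central transition state.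

What remains is the height of the climb and the energy released at its end. The convention for the energies is this: barriers are counted from the complex of the two partners; unless something else is named they are given in electronic energy, in the gas phase, at ωB97M-V/def2-TZVP//B3LYP-D3(BJ)/def2-SVP. Between its two ends the step shows a reaction energy in electronic energy between the minima at the two ends of the path at ωB97M-V/def2-TZVP//B3LYP-D3(BJ)/def2-SVP in the gas phase that comes to -14.3 kcal/mol. The saddle point itself corresponds to a barrier of 46.0 kcal/mol in electronic energy above the complex of the two partners at ωB97M-V/def2-TZVP//B3LYP-D3(BJ)/def2-SVP in the gas phase. Regarding that height, the blind forecast of 37.0 kcal/mol for the barrier in electronic energy above the complex of the two partners at ωB97M-V/def2-TZVP//B3LYP-D3(BJ)/def2-SVP in the gas phase lies 9.0 kcal/mol under the calculated value.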